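Start where nothing has yet happened, and ask only what the drawings allow. One partner is `C/[N+:4]([CH2-:8])=[CH:9]/C#N`: N4 carries the formal positive charge and a methyl group, the methylene carbon C8 carries the formal negative charge, and C9 bears a hydrogen and the cyano group. The other partner is `CC(=O)[C:5]#[CH:3]`: a carbon-carbon triple bond between C5 and C3, where C5 holds the acetyl group and C3 holds a hydrogen. The product is `CC(=O)[C:5]1=[CH:3][CH2:8][N:4](C)[C@@H:9]1C#N`, a five-membered ring made of C5, C3, C8, N4 and C9.

What must change to get there? Two bonds form: C9-C5 forms and C8-C3 forms. The triple bond C5-C3 is drawn as a double bond in the ring, the double bond N4-C9 is drawn as a single bond, and the formal charges on N4 and C8 are gone. The drawings say nothing further, and a sceptic has three things to ask. Where do the atoms stand at the start of the stretch in which the bonds change? Where on that stretch is the top of the climb, and how high is it? Do the two new bonds close together or one after the other?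

Two conventions have to be fixed, or the numbers mean nothing. On bonding, bond orders are Wiberg bond orders in the IAO basis. On energy, unless something else is named, an energy here is an electronic energy at B3LYP-D3(BJ)/def2-SVP in the gas phase, and a barrier is counted from the complex of the two partners.

Now look at the two carbon-carbon gaps at the reactant end: at 1% of the stretch of the path in which the bonds change the electronic energy at B3LYP-D3(BJ)/def2-SVP in the gas phase is 2.0 kcal/mol above the complex of the two partners, with C9-C5 at 2.87 Å (bond order 0.05), C8-C3 at 2.61 Å (0.10).

The next thing to know is the location of the saddle point. In the calculation, the transition state lies at 18% of the stretch of the path in which the bonds change. Is that a matter of position alone, or of bonding too? Judged by how far the bond changes have come, the transition state is early.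

How high is the top? The path itself has a barrier in electronic energy above the complex of the two partners at B3LYP-D3(BJ)/def2-SVP in the gas phase that comes to 4.1 kcal/mol. One functional is one opinion, and a second one on the same geometry returns a barrier in electronic energy above the complex of the two partners at ωB97M-V/def2-TZVP//B3LYP-D3(BJ)/def2-SVP in the gas phase that comes to 6.0 kcal/mol.

Is there any stop between the top and the ring? The path has a single stage.

What remains is the state of the two gaps on the product side of the saddle point. Look again at the same two distances and their bond orders: at 76% of the stretch of the path in which the bonds change the electronic energy at B3LYP-D3(BJ)/def2-SVP in the gas phase is 36.8 kcal/mol below the complex of the two partners, with C9-C5 at 1.81 Å (bond order 0.77), C8-C3 at 1.55 Å (0.97).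

A single point cannot tell when each bond made its change, and that needs a marker for each bond separately. For one, C8-C3 reaches half of its change at 29% of the stretch of the path in which the bonds change. For the other, C9-C5 reaches half of its change at 58% of that stretch.

That leaves the question of sequence, and the computed answer is that along the path C9-C5 lags behind C8-C3.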